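Every bond stays in place on both sides of this step: the hydroxyl-bearing ring, the ring of alternating carbon and nitrogen atoms, the sulfur arm ending in an acid and the arm carrying the methyl ester. You asked what it takes to turn the acetyl group on its nitrogen, and only the link to that group needs watching. Here is the molecule, which start and end share: `n1c(Nc2cc([c:6]([NH:4][C:7]([CH3:5])=[O:3])[cH:2]c2)O)nc(SCC(O)=O)nc1NNC(=O)OC` The motion is a rotation about the bond from carbon to nitrogen in an N-aryl amide. The axis is C7-N4, with C7 carrying O3 and the methyl C5, and N4 carrying H4 and the ring carbon C6. OrbMol v2 (a neural network potential) yielded the energies and geometries. Before those values existed, a forecaster worked from the drawing alone.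

The forecaster saw C6 on the oxygen side at the start, with H4 pointing away from O3, the usual trans-type secondary amide. In the end form the aryl ring faced the methyl C5, and the forecaster reasoned that the two would crowd each other and push the ring out of the amide plane. The hydroxyl ortho to C6 seemed to matter most, as it could donate a hydrogen bond to O3 at the start and hold ring and amide together, a contact lost in the end form; that loss was added to the ordinary cost of a cis anilide. For the barrier, the forecaster argued that the aryl group already competed for the nitrogen lone pair, leaving less amide resonance to lose on twisting than in an alkyl amide. Breaking the hydrogen bond added cost, though the forecaster thought the hydroxyl could partly donate a hydrogen bond to the exposed lone pair of a pyramidal nitrogen at the saddle point and recover some of it. Last, the forecaster judged that C7-N4 would lose its double-bond character there and stretch.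

Now the calculation. Values are gas-phase electronic energy, measured from the starting form, if nothing else is said. Turning the acetyl group takes a barrier of 16.8 kcal/mol in electronic energy. The barrier rests on a single initial conformer. For the barrier in electronic energy the forecast was 16.0 kcal/mol, 0.8 kcal/mol too low. With thermal terms included, the computation gives a free energy barrier of 17.1 kcal/mol at 298 K (Grimme's treatment of low modes). The end form then faces a barrier of 13.6 kcal/mol in electronic energy for the way back. The step ends 3.2 kcal/mol above its start in electronic energy. In free energy at 298 K the end lies at 3.4 kcal/mol against the start. The guess for the end minus the start in electronic energy, 6.0 kcal/mol, turned out 2.8 kcal/mol too high.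

Turn next to the geometry. C7-N4 measures 1.46 Å at the saddle, against 1.37 Å at the start and 1.38 Å at the end. The guess of 1.43 Å for the axis at the transition state lay 0.03 Å too short. C6 and H4 trade places: C6 is on the side of O3 at the start, H4 at the end. The torsion O3-C7-N4-H4 passes from about 180° at the start to 59° in the transition state and to about 10° at the end. The torsion O3-C7-N4-C6 passes from about 0° at the start to -61° in the transition state and to about 175° at the end. At the saddle point both groups on N4 lean toward O3, one on each face of the carbonyl plane. At the saddle point the total of the bond angles around N4 comes to about 330°; it is 360° at the start and 358° at the end. The departure from flat about C6-N4 moves from about 0° through about 60° at the transition state to about 60°. The group joined through C6-N4 turns as well. C7-O3 is 1.22 Å at the start, 1.20 Å in the transition structure and 1.21 Å at the end. C7-C5 goes from 1.51 Å through 1.50 Å in the transition structure to 1.51 Å.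

A note on where these values come from. The potential stands in for ωB97M-V with def2-TZVPD. Last, keep the route in view. Just one of the two paths over the top was computed.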